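In the reaction drawn as `CO[B:1](OC)[CH2:5][CH:9]=[CH2:8].CC[CH:4]=[O:7]>>CC[C@@H:4]([CH2:8][CH:9]=[CH2:5])[O:7][B:1](OC)OC`, two methoxy groups and an allyl group sit on the boron B1, and an ethyl group and a hydrogen sit on the carbonyl carbon C4. As drawn, from left to right, this step is an allylboration of an aldehyde. The boron reactant, `[CH2:8]=[CH:9][CH2:5][B:1](OC)OC`, is the dimethyl ester of allylboronic acid. Its allyl chain runs from C5, the carbon bonded to B1, through C9 to the terminal methylene C8, and the double bond lies between C9 and C8. The other reactant, `CC[CH:4]=[O:7]`, is propanal, with O7 double-bonded to C4. The product, `[CH2:5]=[CH:9][CH2:8][C@H:4](CC)[O:7][B:1](OC)OC`, is a borate ester, in which B1 is bonded to three oxygens. Two bonds are new on the product side. C8-C4 forms between the terminal methylene of the allyl group and the carbonyl carbon. B1-O7 forms between the boron and the carbonyl oxygen. One bond is gone: C5-B1 breaks. C9-C5 rises to a double bond, and C5 is now the terminal methylene. C8-C9 drops to a single bond. O7-C4 drops to a single bond. C4 bears four different groups in the product, namely hydrogen, ethyl, O7 and C8, and it is drawn with one configuration. The geometries come from B3LYP-D3(BJ)/def2-SVP and stay the same at both levels; by reaction energy is meant the difference between the separate, relaxed molecules of the two sides; the comparison is of electronic energies in the gas phase. For this step the calculation gives a reaction energy of -45.4 kcal/mol at B3LYP-D3(BJ)/def2-SVP and of -40.1 kcal/mol at B3LYP-D3(BJ)/def2-TZVP: the reaction energy shifts by +5.3 kcal/mol. Among the 98 steps counted for this class, the shift has a median of +6.1 kcal/mol, eight of ten from +5.1 kcal/mol to +6.9 kcal/mol; this step is among those counted and lies inside that span. Given a further step of the class, add 6.1 kcal/mol to its reaction energy at B3LYP-D3(BJ)/def2-SVP to estimate the one at B3LYP-D3(BJ)/def2-TZVP; the margin is 1.0 kcal/mol, as far as that span reaches from the median; what the margin covers is the shift's spread among the counted steps, not the error of either level. On this step: -45.4 kcal/mol plus 6.1 kcal/mol gives -39.3 kcal/mol; the value computed at B3LYP-D3(BJ)/def2-TZVP is -40.1 kcal/mol, a gap of 0.8 kcal/mol, inside the margin.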